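`[CH2:7]=[NH+:6][CH2-:3].CC(=O)N(C)[CH:5]=[CH2:8]>>CC(=O)N(C)[C@H:5]1[CH2:3][NH:6][CH2:7][CH2:8]1`

`[CH2:7]=[NH+:6][CH2-:3].CC(C)(C)[CH:5]=[CH2:8]>>CC(C)(C)[C@H:5]1[CH2:3][NH:6][CH2:7][CH2:8]1`

Taken from left to right as drawn, the one reaction is a 1,3-dipolar cycloaddition of an azomethine ylide to an alkene and so is the other.

One group is swapped between the two drawings: the acetyl(methyl)amino member carries an acetyl(methyl)amino group on C5, joined through its nitrogen, and the tert-butyl member carries a tert-butyl group on C5, joined through its central carbon. On the left-hand side of each reaction stand two separate molecules. One is the azomethine ylide `[CH2:7]=[NH+:6][CH2-:3]`, the same in both members: C3 is a methylene carbon with the formal negative charge, N6 has the formal positive charge, and C7 is a methylene end double-bonded to N6. The other is the alkene, with C8 as its methylene end and C5 as the carbon holding the group. On the right-hand side stands one molecule with no formal charges, built on a saturated ring of five atoms: C5, C3, N6, C7 and C8. It has two new bonds, C7-C8 and C3-C5. The two double bonds are gone: C7-N6 drops to a single bond, and C8-C5 drops to a single bond. The changed group sits directly on C5, an atom whose bonds change: a doubly bonded carbon on the left-hand side, a ring carbon on the right-hand side.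

One definition serves both members: right-hand side less left-hand side, taken between the separate, relaxed molecules of the two sides; the reaction energies compared are electronic ones, for the gas phase; the same structures, those optimised at B3LYP-D3(BJ)/def2-SVP, are used at both levels; two reaction energies within 1.0 kcal/mol of each other are too close to call; otherwise the more negative one is named as the lower. Taken at B3LYP/def2-SVP, the reaction energy is -55.5 kcal/mol in the acetyl(methyl)amino member's case and -58.3 kcal/mol in the tert-butyl member's; the two differ by 2.8 kcal/mol, with the tert-butyl member the lower. At B3LYP-D3(BJ)/def2-SVP, -62.1 kcal/mol is computed as the reaction energy of the acetyl(methyl)amino member, -65.5 kcal/mol as that of the tert-butyl member, so that the tert-butyl member lies 3.4 kcal/mol lower. Subtracting the acetyl(methyl)amino member's reaction energy from the tert-butyl member's gives the energy of a formal exchange: the tert-butyl member's reaction forwards, the acetyl(methyl)amino member's backwards. From B3LYP/def2-SVP to B3LYP-D3(BJ)/def2-SVP, -6.6 kcal/mol is the shift of the acetyl(methyl)amino member's reaction energy and -7.2 kcal/mol that of the tert-butyl member's; the difference was -2.8 kcal/mol and becomes -3.4 kcal/mol: a change of 0.6 kcal/mol. The count for this class covers 381 pairs built from 354 reactions: a reaction energy shifts by 7.8 kcal/mol in the median, a difference by 0.7 kcal/mol (sizes only); eight in ten differences change by 1.3 kcal/mol at most; ranking is possible at B3LYP/def2-SVP for 302 pairs: at B3LYP-D3(BJ)/def2-SVP the ranking comes out the same in 269, opposite in 2, too close to call in 31; this pair was itself counted. In the case of one more pair from this class, the difference at B3LYP-D3(BJ)/def2-SVP can be put equal to the one at B3LYP/def2-SVP, a rule that is off by 1.3 kcal/mol or less eight times out of ten; the lower member stays the lower in 269 of 302 pairs that can be ranked; the 0.7 kcal/mol of a difference compares with 7.8 kcal/mol for a reaction energy on its own: at least double; whether either level is right in itself, these counts do not say. This pair: a change of 0.6 kcal/mol in the difference, within the 1.3 kcal/mol that covers eight pairs in ten; the ranking is the same both times: the tert-butyl member lies lower at B3LYP/def2-SVP and at B3LYP-D3(BJ)/def2-SVP.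

How often such an estimate holds was counted on some computed cases of the class; for further cases it may hold less often.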